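Notes on this one, for later. The forecaster had the structures, the bonds that change, the level and the medium in front of it. It had nothing from the calculation: no energy, no length, no bond order.

The step as drawn: `C[CH:4](C)[C:8]1([S@:1](C)=[O:2])CCC1>>C[C:4](C)=[C:8]1CCC1.C[S:1][OH:2]`. The step drawn here, read from left to right, is a sulfoxide syn elimination.

Reading the left side first. The reactant holds a four-membered carbon ring. C8 is one of the ring atoms, and outside the ring it carries S1 and an isopropyl group. S1 bears O2 and a methyl group. C4 is the central carbon of the isopropyl group, joined directly to C8, and H4 is the hydrogen on C4. On the right side stand an alkene and a small sulfur fragment in which the former H4 now sits on O2. So H4-O2 forms, H4-C4 and C8-S1 break, S1-O2 drops to a single bond, and C4-C8 rises to a double bond. Two methyl groups stay on C4 and the two ring methylene arms stay on C8, so the new double bond carries four carbon substituents.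

The forecaster pictured all of this as one motion of O2 reaching over to H4 while C8-S1 lets go. The forecaster reasoned that the tertiary position of H4 would already weaken H4-C4 somewhat. It reasoned that C8-S1 would be a relatively weak bond on a quaternary carbon. The forecaster expected the heavily substituted double bond to lower the energy of the late part of the path. The forecaster concluded that the barrier should come out a little lower for this substitution. The forecaster expected hydrogen transfer to be well on its way at the saddle point, with H4-C4 clearly stretched. The forecaster thought that C8-S1 would have lengthened only moderately and would trail the hydrogen. It judged that each bond change would stand near the middle of its course, and it expected a central transition state.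

Now the calculation, starting with the bonds that break. The optimised reactant has an H4-C4 distance of 1.10 Å at the reactant end of the path and a C8-S1 distance of 1.89 Å. The saddle point carries a single imaginary frequency of 832i cm-1, and its structure has an H4-C4 distance of 1.29 Å at the transition state. The forecast of 1.36 Å for H4-C4 proved 0.07 Å too long, which counts as a hit. On the sulfur side, the same structure has a C8-S1 distance of 2.51 Å. The forecast of 2.30 Å for C8-S1 proved 0.21 Å too short. The hydrogen's new partner comes in at an H4-O2 distance of 1.32 Å, and the finished bond stands at an H4-O2 distance of 0.98 Å at the product end of the path.

What does the imaginary mode move? H4-O2 makes up 53% of the stretching of the three forming and breaking bonds in the imaginary mode, while H4-C4 makes up 46% of the stretching of the three forming and breaking bonds in the imaginary mode. C8-S1 makes up 1% of the stretching of the three forming and breaking bonds in the imaginary mode.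

Before going on to electrons: the bond orders are of Wiberg's kind, in the IAO basis and the charges are IAO charges, at B3LYP-D3(BJ)/def2-SVP. The saddle point shows a bond order of 0.38 for H4-O2 at the transition state, a bond order of 0.49 for H4-C4 and a bond order of 0.34 for C8-S1. The bond that ends up double, C4-C8, stands with a bond order of 1.30 for C4-C8. For the charges, the reactant has 1.01 e on S1 at the reactant end of the path and -0.87 e on O2. The saddle point has 0.59 e on S1 at the transition state and -0.70 e on O2. The migrating hydrogen goes with 0.11 e on H4 at the reactant end of the path, then 0.23 e on H4 at the transition state.

How far has each bond come? H4-O2 has covered 46% of the way to its product bond order, and H4-C4 has covered 49% of the way to its product bond order. H4-C4 and H4-O2 are about equally far along at the transition state. C8-S1 has covered 58% of the way to its product bond order at the transition state. By this measure C8-S1 is ahead, so the guess that it would trail the hydrogen does not hold. The three forming and breaking bonds have made 51% of their change in bond order on average, and the structure has a synchronicity of 0.93 at the transition state. The blind forecast that the transition state would be central holds: the saddle point is central.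

Energies come at the end of these notes. To fix the convention, unless the sentence names something else, read every energy as electronic energy at ωB97M-V/def2-TZVP on geometries from B3LYP-D3(BJ)/def2-SVP in the gas phase and every barrier as measured from the minimum at the reactant end of the path. Between the two ends of the path, the calculation gives a reaction energy that comes to 6.9 kcal/mol in electronic energy between the minima at the two ends of the path at ωB97M-V/def2-TZVP//B3LYP-D3(BJ)/def2-SVP in the gas phase. Then the height of the climb: in the calculation, level after level on the same structures (the saddle point and the minima on both sides, from B3LYP-D3(BJ)/def2-SVP), the barrier in electronic energy above the minimum at the reactant end of the path in the gas phase reads 22.2 kcal/mol at B3LYP-D3(BJ)/def2-SVP, 25.7 kcal/mol at B3LYP-D3(BJ)/6-31G(d), 28.3 kcal/mol at B3LYP-D3(BJ)/def2-TZVP, 28.9 kcal/mol at M06-2X/6-311+G(d,p) and 34.6 kcal/mol at ωB97M-V/def2-TZVP. The blind forecast of 27.0 kcal/mol for the barrier in electronic energy above the minimum at the reactant end of the path at ωB97M-V/def2-TZVP//B3LYP-D3(BJ)/def2-SVP in the gas phase proved 7.6 kcal/mol too low.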